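Start with what hangs on the reacting atoms. In `C/[N+:9]([CH2-:6])=[CH:3]\C` the central nitrogen N9 carries a methyl group, C6 is a bare methylene end, and C3 carries one methyl group and one hydrogen. In `CC(=O)OC[C:8]#[C:2]C` the triple bond is internal: C2 carries a methyl group, while C8 carries the acetoxymethyl arm, a methylene joined through oxygen to an acetyl group. Each end of the nitrogen partner has to bond to one alkyne carbon. Two pairings are possible.

Path 1 is `C/[N+:9]([CH2-:6])=[CH:3]\C.CC(=O)OC[C:8]#[C:2]C>>CC(=O)OC[C:8]1=[C:2](C)[C@H:3](C)[N:9](C)[CH2:6]1`. Here C3-C2 forms and C6-C8 forms: the methyl-bearing end meets the methyl-bearing alkyne carbon, and the bare end meets the carbon with the arm. Path 2 is `C/[N+:9]([CH2-:6])=[CH:3]\C.CC(=O)OC[C:8]#[C:2]C>>CC(=O)OC[C:8]1=[C:2](C)[CH2:6][N:9](C)[C@@H:3]1C`. Here C3-C8 forms and C6-C2 forms: the methyl-bearing end meets the carbon with the arm, and the bare end meets the carbon with the methyl group. On both paths C3-N9 drops to a single bond, and the product is a five-membered ring with nitrogen in it and a double bond between C2 and C8.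

The forecaster judged the acetoxymethyl arm to be the larger of the two alkyne groups. It reasoned that the ester oxygen would pull a little electron density from C8 and make that carbon slightly the better acceptor, but this ranking is probably mistaken, since such a group tends to make the far carbon, C2, the better acceptor. The forecaster argued that path 2 would press the methyl group on C3 against the arm in a forming bond. It reasoned that the bare end C6 would be the end that advances first, and that matching it with C8 would help path 1. The forecaster expected that path 1 would have the lower barrier.

What follows is electronic energy at ωB97M-V/def2-TZVP on geometries from B3LYP-D3(BJ)/def2-SVP in the gas phase, with each barrier counted from the separated molecules, wherever nothing else is named. On those two barriers, the blind forecast that path 1 would have the lower barrier does not hold: the barrier in electronic energy above the separated molecules at ωB97M-V/def2-TZVP//B3LYP-D3(BJ)/def2-SVP in the gas phase on path 1, -2.9 kcal/mol, and that on path 2, -2.7 kcal/mol, are about the same.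

The bond orders are of Wiberg's kind, in the IAO basis and the charges are IAO charges, at B3LYP-D3(BJ)/def2-SVP. Now follow each path to its transition state, where the reacting atoms form a ring of five atoms on both paths. On path 1, C3-C2 has covered 16% of the way to its product bond order at the transition state of path 1, and C6-C8 has covered 16% of the way to its product bond order. For the balance between these two new bonds, C3-C2 and C6-C8 are about equally far along at the transition state of path 1. On path 2, C3-C8 has covered 16% of the way to its product bond order at the transition state of path 2, and C6-C2 has covered 18% of the way to its product bond order. Here too the balance is plain: at the transition state of path 2, C6-C2 and C3-C8 are about equally far along. As for where each saddle point stands on its path, the transition state is early in both paths.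

Back to the barriers: the barrier in electronic energy above the separated molecules at ωB97M-V/def2-TZVP//B3LYP-D3(BJ)/def2-SVP in the gas phase of path 2 and that of path 1 lie 0.2 kcal/mol apart, which counts as about the same. Path 1 and path 2 lie too close to name a winner.

At the two ends of the nitrogen partner, the two paths are about the same in the charge on C3 and the charge on C6, all at the transition state. The alkyne carbons come next. Path 1 has C2 with a charge of -0.07 e at the transition state of path 1 and C8 with a charge of -0.10 e. Path 2 has C8 with a charge of -0.14 e at the transition state of path 2 and C2 with a charge of -0.05 e.

For the finished rings, the reaction energy in electronic energy between the separate, relaxed molecules of the two sides at ωB97M-V/def2-TZVP//B3LYP-D3(BJ)/def2-SVP in the gas phase on path 1, -93.3 kcal/mol, and that on path 2, -93.2 kcal/mol, are about the same. The check with the geometry method closes the account: the barrier in electronic energy above the separated molecules at B3LYP-D3(BJ)/def2-SVP in the gas phase on path 1, -5.1 kcal/mol, and that on path 2, -5.8 kcal/mol, are about the same.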